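The first partner, `[CH:7]#[N+:6][CH2-:1]`, is a chain of three heavy atoms: a methylene end C1 that carries the formal negative charge, a positively charged N6 in the middle, and C7, a carbon with one hydrogen that is drawn with a triple bond to N6. The second partner, `[CH2:3]=[CH:9]SC`, is an alkene whose C9 bears a methylthio group, while C3 is a plain methylene end.

Which bonds must change? C1-C9 forms and C7-C3 forms, C7-N6 drops to a double bond, and C3-C9 drops to a single bond. The product `CS[C@H:9]1[CH2:3][CH:7]=[N:6][CH2:1]1` is a five-membered ring with a carbon-nitrogen double bond, and the methylthio group stays on C9.

How high should the climb be? The forecaster reasoned that this kind of dipole is very reactive, since the bending it needs should cost little beside the gain from the new bonds. It thought the sulfur-bearing alkene a poor electronic partner for a dipole that is nucleophilic at C1. The forecaster expected the methylthio group next to the attacked C9 to add something to the barrier, so the barrier should lie somewhat above that for a bare alkene.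

How far down should the product lie? The forecaster expected a very strongly downhill reaction, because two sigma bonds would replace one pi bond and a high-energy ylide. It thought that the ring would be an ordinary closed-shell imine and that the substituent would matter only marginally.

Now the convention: what follows is electronic energy at ωB97M-V/def2-TZVP on geometries from B3LYP-D3(BJ)/def2-SVP in the gas phase wherever nothing else is named, with each barrier counted from the separated molecules. For the saddle point the calculation finds a barrier of 10.2 kcal/mol in electronic energy above the separated molecules at ωB97M-V/def2-TZVP//B3LYP-D3(BJ)/def2-SVP in the gas phase. On this height, the blind forecast of 8.5 kcal/mol for the barrier in electronic energy above the separated molecules at ωB97M-V/def2-TZVP//B3LYP-D3(BJ)/def2-SVP in the gas phase came out 1.7 kcal/mol too low, which counts as a hit.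

The product side comes out with a reaction energy in electronic energy between the separate, relaxed molecules of the two sides at ωB97M-V/def2-TZVP//B3LYP-D3(BJ)/def2-SVP in the gas phase that comes to -74.7 kcal/mol. The blind forecast of -68.0 kcal/mol for the reaction energy in electronic energy between the separate, relaxed molecules of the two sides at ωB97M-V/def2-TZVP//B3LYP-D3(BJ)/def2-SVP in the gas phase came out 6.7 kcal/mol too high.

What does the same saddle point become in other kinds of energy? With the vibrations' lowest levels counted in, going from electronic energy to electronic energy with zero-point energy at B3LYP-D3(BJ)/def2-SVP in the gas phase raises the barrier, counted from the separated molecules, by 1.4 kcal/mol. The thermal terms come next: going from electronic energy to enthalpy at B3LYP-D3(BJ)/def2-SVP in the gas phase moves the barrier, counted from the separated molecules, by 0.8 kcal/mol, which counts as about the same.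

What does the free energy do? Here going from electronic energy to free energy (harmonic, 1 atm) at B3LYP-D3(BJ)/def2-SVP in the gas phase raises the barrier, counted from the separated molecules, by 12.4 kcal/mol, and the result is a barrier of 22.6 kcal/mol in free energy (harmonic, 1 atm) above the separated molecules at ωB97M-V/def2-TZVP//B3LYP-D3(BJ)/def2-SVP in the gas phase.

Soft vibrations can be handled in another way. In the treatment after Grimme the entropy of each vibration lies between that of a harmonic oscillator and that of a free rotor, closer to the rotor the softer the vibration is, while zero-point energy and enthalpy stay harmonic. Treated this way, the step has a barrier of 23.2 kcal/mol in free energy (low modes after Grimme, 1 atm) above the separated molecules at ωB97M-V/def2-TZVP//B3LYP-D3(BJ)/def2-SVP in the gas phase.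

Which standard state is meant? With the harmonic treatment and the other standard state, the computed value is a barrier of 20.7 kcal/mol in free energy (harmonic, 1 M) above the separated molecules at ωB97M-V/def2-TZVP//B3LYP-D3(BJ)/def2-SVP in the gas phase. With the soft modes after Grimme it is a barrier of 21.3 kcal/mol in free energy (low modes after Grimme, 1 M) above the separated molecules at ωB97M-V/def2-TZVP//B3LYP-D3(BJ)/def2-SVP in the gas phase.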